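A forecaster was shown the reaction as drawn, `CC(C)Cc1cccc[c:9]1[N+:3]#[C-:2]>>CC(C)Cc1cccc[c:9]1[C:2]#[N:3]`, and told which bonds change. Energies, lengths and bond orders stayed hidden from it. As drawn, from left to right, this step is a rearrangement of an isocyanide to a nitrile. On the left, the ring carbon C9 is bonded to N3, and N3 is triply bonded to the terminal carbon C2, which bears the formal negative charge while N3 bears the formal positive one. On the right, C9 is bonded to C2, and both formal charges are gone. The isobutyl group stands on the neighbouring ring carbon. C9-C2 forms and C9-N3 breaks, and C2 and N3 stay bonded to each other.

The forecaster pictured a tight bridged arrangement at the transition state, with C9 spanning C2 and N3. Both C9-C2 and C9-N3 should stretch beyond normal single bonds, with C9-N3 expected to be marginally the longer. The forecaster reasoned that the conjugated ring at C9 should ease the step, since it could give electron density to the nitrogen end and take up density at the carbon end. The forecaster judged that the driving force would be large and that the transition state would still pay for stretching C9-N3. From these opposing effects the forecaster inferred a value for the barrier. The forecaster reasoned that a strongly exothermic step would push the transition state early, but it thought that the bridged structure would force the two distances to be similar. The forecaster concluded that the transition state would be central.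

The calculation takes up the two bonds one by one. The path begins with C9-N3 measuring 1.38 Å at the reactant end of the path, and the saddle point has C9-N3 measuring 1.81 Å at the transition state. The forecast of 1.86 Å for C9-N3 is 0.05 Å longer than the calculated value and counts as a hit. For the forming bond, the optimised saddle point has C9-C2 measuring 1.64 Å. The forecast of 1.82 Å for C9-C2 is 0.18 Å longer than the calculated value. The path ends with C9-C2 measuring 1.44 Å at the product end of the path. The path runs in one stage.

How high is the climb to this saddle point? Barriers are counted from the reactant at its lowest located minimum; unless something else is named they are given in electronic energy, in the gas phase, at ωB97M-V/def2-TZVP//B3LYP-D3(BJ)/def2-SVP. Computed for the step as a whole is a reaction energy in electronic energy between the separate, relaxed molecules of the two sides at ωB97M-V/def2-TZVP//B3LYP-D3(BJ)/def2-SVP in the gas phase that comes to -19.8 kcal/mol. In the calculation the climb to the saddle point is a barrier of 37.1 kcal/mol in electronic energy above the reactant at its lowest located minimum at ωB97M-V/def2-TZVP//B3LYP-D3(BJ)/def2-SVP in the gas phase. The blind forecast of 34.0 kcal/mol for the barrier in electronic energy above the reactant at its lowest located minimum at ωB97M-V/def2-TZVP//B3LYP-D3(BJ)/def2-SVP in the gas phase lies 3.1 kcal/mol under the calculated value.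

How far have the bonds come at the saddle point? The charges are IAO charges and the bond orders are of Wiberg's kind, in the IAO basis, at B3LYP-D3(BJ)/def2-SVP. The computed structure has a C9-C2 bond order of 0.70 at the transition state and a C9-N3 bond order of 0.43. C9-C2 has covered 63% of the way to its product bond order, and C9-N3 has covered 61% of the way to its product bond order. The two forming and breaking bonds have made 62% of their change in bond order on average, with a synchronicity of 0.98 at the transition state. On the place of the saddle point along the path, the blind forecast that the transition state would be central does not hold: the saddle point is late.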